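Start with what is drawn. In `C=C/[CH:3]=[N+:7](/C)[O-:5]` the carbon C3 carries a vinyl group, N7 carries a methyl group and the formal positive charge, and O5 carries the formal negative charge. In `C[C:6]([N+](=O)[O-])=[CH2:1]` C1 is a methylene end, while C6 bears a methyl group and a nitro group.

Which bonds must change? C3-C1 forms and O5-C6 forms. That closes the five-membered ring of `C=C[C@H:3]1[N:7](C)[O:5][C@@:6](C)([N+](=O)[O-])[CH2:1]1`, in which C6 has four substituents other than hydrogen. At the transition state the reacting atoms form a ring of five atoms, in the exo shape.

How high should the climb be? The forecaster reasoned that the nitro group pulls electron density out of the alkene and that this should ease the attack of C3 on C1. It thought that the vinyl group delocalizes the nitrone and would slow the attack. The methyl group on C6 was expected to add some cost at a carbon that becomes quaternary. Broken conjugation in both partners should keep the barrier from vanishing.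

How much energy should be released? The forecaster argued that two pi bonds are traded for two sigma bonds, which should be a clear release. It expected the lost conjugation on both sides to temper that.

An energy needs its convention: barriers are counted from the separated molecules; unless something else is named they are given in electronic energy, in the gas phase, at ωB97M-V/def2-TZVP//B3LYP-D3(BJ)/def2-SVP. For this saddle point the calculation finds a barrier of 12.4 kcal/mol in electronic energy above the separated molecules at ωB97M-V/def2-TZVP//B3LYP-D3(BJ)/def2-SVP in the gas phase. The blind forecast of 12.0 kcal/mol for the barrier in electronic energy above the separated molecules at ωB97M-V/def2-TZVP//B3LYP-D3(BJ)/def2-SVP in the gas phase came out 0.4 kcal/mol too low, which counts as a hit.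

Across the ring closure lies a reaction energy of -35.9 kcal/mol in electronic energy between the separate, relaxed molecules of the two sides at ωB97M-V/def2-TZVP//B3LYP-D3(BJ)/def2-SVP in the gas phase. On that quantity, the blind forecast of -28.0 kcal/mol for the reaction energy in electronic energy between the separate, relaxed molecules of the two sides at ωB97M-V/def2-TZVP//B3LYP-D3(BJ)/def2-SVP in the gas phase came out 7.9 kcal/mol too high.

From where else can the climb be counted? The two partners form a complex, and from there the same saddle point stands at a barrier of 19.0 kcal/mol in electronic energy above the complex of the two partners at ωB97M-V/def2-TZVP//B3LYP-D3(BJ)/def2-SVP in the gas phase.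

What do other levels make of the same geometries? Side by side, the barrier in electronic energy above the separated molecules in the gas phase, always with the saddle point and the minima on both sides as optimised at B3LYP-D3(BJ)/def2-SVP, comes to 7.5 kcal/mol at B3LYP-D3(BJ)/def2-SVP, 10.8 kcal/mol at M06-2X/6-311+G(d,p), 7.9 kcal/mol at M06-2X/6-31G(d), 13.9 kcal/mol at M06-2X/def2-TZVP and 12.4 kcal/mol at ωB97M-V/def2-TZVP. Against the geometry's own level, going from B3LYP-D3(BJ)/def2-SVP to M06-2X/6-31G(d)//B3LYP-D3(BJ)/def2-SVP, in electronic energy in the gas phase, moves the barrier, counted from the separated molecules, by 0.4 kcal/mol, which counts as about the same. With another basis, going from B3LYP-D3(BJ)/def2-SVP to M06-2X/6-311+G(d,p)//B3LYP-D3(BJ)/def2-SVP, in electronic energy in the gas phase, raises the barrier, counted from the separated molecules, by 3.2 kcal/mol. Finally, going from B3LYP-D3(BJ)/def2-SVP to M06-2X/def2-TZVP//B3LYP-D3(BJ)/def2-SVP, in electronic energy in the gas phase, raises the barrier, counted from the separated molecules, by 6.4 kcal/mol.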